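Bonds to make in `FC(F)[C:3]#[N+:7][S-:9].CO[C:8]1=[CH:2]CCC1=O>>CO[C@@:8]12C(=O)CC[C@@H:2]1[C:3](C(F)F)=[N:7][S:9]2`: C3-C2 and S9-C8.

As drawn, from left to right, this step is a 1,3-dipolar cycloaddition of a nitrile sulfide to an alkene.

One partner is `FC(F)[C:3]#[N+:7][S-:9]`, an open chain of carbon C3, nitrogen N7 and sulfur S9, with a difluoromethyl group on C3. N7 carries a formal plus charge and S9 a formal minus charge. The other partner is `CO[C:8]1=[CH:2]CCC1=O`, a cyclopentenone whose ring double bond runs between C8 and C2. C8 carries the methoxy group and stands next to the ketone carbon, while C2 carries a single hydrogen. The carbon end of the chain, C3, bonds to C2, and its sulfur end, S9, bonds to C8. As drawn, no bond is lost outright on the way across: C2-C8 drops to a single bond, and C3-N7 is drawn triple on the left and double on the right. The product, `CO[C@:8]12[S:9][N:7]=[C:3](C(F)F)[C@H:2]1CCC2=O`, is a single molecule with no formal charges. It has two five-membered rings sharing one edge: one ring is all carbon and holds the ketone, and the other holds sulfur and nitrogen. The shared edge is C2-C8. Both C8 and C2 are drawn as stereocentres, and C8 now carries no multiple bond.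

Geometries, harmonic frequencies and energies are all computed at B3LYP-D3(BJ)/def2-SVP in the gas phase; each reaction energy is the difference between the separate, relaxed molecules of the two sides: what the product side has, less what the reactant side has; in this class two molecules become one. The correction of this step is +3.0 kcal/mol: its reaction energy is -48.0 kcal/mol in electronic energy and -45.0 kcal/mol with zero-point energy. The correction is a change in zero-point energy, the energy that every vibration keeps even at absolute zero: two molecules end as one, so free motion has turned into further vibrations, and the product side holds more zero-point energy. Whatever the class, over 22,029 computed steps in which two molecules become one, the largest with 28 non-hydrogen atoms, +4.5 kcal/mol is the median correction, and from +3.4 kcal/mol to +5.6 kcal/mol lie four in five; so a step of no known class is estimated by its electronic reaction energy plus 4.5 kcal/mol, with 1.1 kcal/mol as the margin. That count is mostly of cycloadditions, though, and a whole class of any kind can lie outside its margin. Narrowed to this class (792 counted steps) the median correction is +3.8 kcal/mol and four in five fall between +3.3 kcal/mol and +4.6 kcal/mol; this step's own correction lies under that range. Knowing the class sharpens the estimate: add 3.8 kcal/mol to the electronic reaction energy of a further step to reach the one with zero-point energy, margin 0.8 kcal/mol, that range's farthest reach from its median; such a margin covers the correction alone and says nothing of how accurate either reaction energy is. This step by the coarser rule: -43.5 kcal/mol, against -45.0 kcal/mol from the calculation, a gap of 1.5 kcal/mol, outside that rule's margin of 1.1 kcal/mol. By the class's median, -48.0 kcal/mol plus 3.8 kcal/mol, the estimate for this step is -44.2 kcal/mol: a gap of 0.8 kcal/mol to the computed -45.0 kcal/mol, inside the class's margin of 0.8 kcal/mol; on this step the class's rule is the closer of the two; a step beyond the end of the class's range that lies nearer the median can still lie inside the class's margin, which is that range's longer side. With the geometries unchanged, a better level, ωB97M-V/def2-TZVP, gives this step an electronic reaction energy of -55.2 kcal/mol.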